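Notes to self, starting from what sits at the reacting atoms as drawn. In `Fc1ccc(-[c:6]2[n:5][n:7][cH:3][n:11][n:2]2)cc1`, ring carbon C6 carries a para-fluorophenyl group and ring carbon C3, across the ring, carries one hydrogen. In `[CH:10]#[CH:9]`, the two ends of the triple bond, C9 and C10, carry one hydrogen each. The product side is one molecule, `Fc1ccc([C@@:6]23[N:5]=[N:7][C@@H:3]([N:11]=[N:2]2)[CH:9]=[CH:10]3)cc1`. As drawn, from left to right, this step is a Diels-Alder reaction of an azine with an alkyne.

The left-hand molecule is a tetrazine: a six-membered ring of four nitrogens and two carbons, with the para-fluorophenyl group as its one substituent. The right-hand molecule is acetylene, with no substituent at either end. The product is bicyclic: C6 and C3 are its bridgeheads, joined by three bridges of two atoms each, N5-N7, N2-N11 and C9-C10.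

Two bonds form: C6-C10 joins the substituted ring carbon to one alkyne end, and C3-C9 joins the hydrogen-bearing ring carbon to the other. The drawing has no bond that breaks outright, and the changes elsewhere are changes of order. C6-N2, C6-N5, N11-C3 and N7-C3 each drop to a single bond. N2-N11 and N5-N7 each rise to a double bond. C10-C9 drops from a triple bond to a double bond, and that double bond is the bridge between the two new bonds.

In this class two molecules become one; each reaction energy is the difference between the separate, relaxed molecules of the two sides: what the product side has, less what the reactant side has; geometries, harmonic frequencies and energies are all computed at B3LYP-D3(BJ)/def2-SVP in the gas phase. The correction of this step is +3.5 kcal/mol: its reaction energy is -36.6 kcal/mol in electronic energy and -33.1 kcal/mol with zero-point energy. Zero-point energy is what vibrations hold even at absolute zero, and the correction is its change from the reactant side to the product side; one molecule made from two has more vibrations than the two had together. Over 30,156 computed steps of every class in which two molecules become one (up to 28 non-hydrogen atoms), the corrections have +4.5 kcal/mol as their median, and four in five of them lie from +3.4 kcal/mol to +5.6 kcal/mol; so the rule by the count of molecules reads, for a step of no known class: its electronic reaction energy plus 4.5 kcal/mol, with 1.1 kcal/mol as the margin. That count is mostly of cycloadditions, though, and a whole class of any kind can lie outside its margin. Counting this class alone, 182 steps give a median correction of +3.5 kcal/mol, four in five between +3.0 kcal/mol and +3.9 kcal/mol; this step's own correction lies inside that range. On a further step of the class the estimate of the reaction energy with zero-point energy is its electronic reaction energy plus 3.5 kcal/mol, with a margin of 0.5 kcal/mol, and at least four in five of the counted corrections lie that near the median; it is the correction's spread that the margin measures: how accurate the reaction energy is at this level is another matter. For this step the count of molecules alone leads to -32.1 kcal/mol, the calculation to -33.1 kcal/mol: a gap of 1.0 kcal/mol, inside the count's margin of 1.1 kcal/mol. The class's rule on this step: -36.6 kcal/mol plus 3.5 kcal/mol gives -33.1 kcal/mol, which is the computed value to the tenth; the nearer estimate is the class's.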